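`COC(=O)[C:7]#[N+:8][N-:5]C.C[C:2]#[C:1]C(F)F`

The bonds to be made, C7-C1 and N5-C2, stand in the reaction as drawn: `COC(=O)[C:7]#[N+:8][N-:5]C.C[C:2]#[C:1]C(F)F>>COC(=O)[c:7]1[n:8][n:5](C)[c:2](C)[c:1]1C(F)F`. The step drawn here, read from left to right, is a 1,3-dipolar cycloaddition of a nitrile imine to an alkyne. The reacting chain of the nitrile imine runs through C7, N8 and N5. C7 carries the methyl ester group and is drawn triple-bonded to N8, which holds the formal positive charge. N8 is singly bonded to N5, which holds the formal negative charge and a methyl group. In the alkyne, C1 and C2 are joined by the triple bond, with a difluoromethyl group on C1 and a methyl group on C2. In the drawn pairing, the ester-bearing carbon C7 takes the carbon that bears the difluoromethyl group, and N5 takes the carbon that bears the methyl group. The new five-membered ring holds C7 with the ester group, N8 with no substituent, N5 and C2 each with a methyl group, and C1 with the difluoromethyl group; the formal charges are gone. C7-N8 and C1-C2, each drawn triple in its reactant, are ring bonds in the product, and no bond is drawn as broken. On geometries from B3LYP-D3(BJ)/def2-SVP throughout: electronic energies in the gas phase, with barriers from the complex of the two partners. -1.0 kcal/mol: by so much this step's barrier moves from M06-2X/def2-TZVP, 14.5 kcal/mol, to ωB97M-V/def2-TZVP, 13.5 kcal/mol. The moves of 121 steps computed alike in its class have the median -1.3 kcal/mol; eight of ten of those steps lie between -1.9 kcal/mol and -0.9 kcal/mol: this step lies inside that span. The ωB97M-V/def2-TZVP barrier of a next step computed alike is estimated from its M06-2X/def2-TZVP barrier by adding the class's median, and 0.6 kcal/mol is the allowance: of the steps counted, eight of ten or more bear that out. Left as they are, this step's two barriers are 1.0 kcal/mol apart; the class's median added gives a sum of 13.2 kcal/mol, 0.3 kcal/mol away: within the allowance. This step is itself among the 121 steps counted.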